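In `C=C(O)[CH:7](C)C[CH:8]1C[O:6]1>>C=C(O)[C:7]1(C)C[CH:8]1C[OH:6]`, C7 carries a methyl group, the hydrogen H7, an enol unit joined through its oxygen-bearing carbon and a methylene link to C8, and C8 is a carbon of an epoxide ring with one hydrogen of its own. The steps of one class all share one pattern of changing bonds between the same elements; in this step a carbon-carbon bond forms, a hydrogen-oxygen bond forms, a carbon-hydrogen bond breaks and a carbon-oxygen bond breaks; the members are steps that start from one molecule, taken from two public data sets and computed anew. For the class it counts which bonds change and which of them share an atom, nothing else in the molecule; no member has more than 10 non-hydrogen atoms. The epoxide ring of the reactant consists of C8, O6 and a methylene carbon, and this three-membered ring is the one ring in the molecule. O6 is bonded to both ring carbons and bears no hydrogen, and C7 and C8 are linked through the methylene carbon between them. The C7-H7 bond breaks and the O6-H7 bond forms, and H7 ends on oxygen. The C8-O6 bond breaks, opening the epoxide, and the C8-C7 bond forms. At the saddle point C7, H7, O6 and C8 make up a ring of four atoms. The product is a cyclopropane built from C7, C8 and the linking methylene carbon, with C7 bearing the methyl and enol groups and C8 bearing a hydroxymethyl group whose oxygen is O6. Both barriers count from the minimum at the reactant end of the path, at B3LYP-D3(BJ)/def2-SVP in the gas phase, with geometries and harmonic frequencies of that level; in this class one molecule passes through the saddle point. To the electronic barrier is added the change in zero-point energy, the energy that a molecule's vibrations keep even at absolute zero. -3.6 kcal/mol: that is the correction of this step, whose barrier is 65.6 kcal/mol in electronic energy and 62.0 kcal/mol with zero-point energy. -5.5 kcal/mol is the median correction over 34 of the class's steps, and -6.7 kcal/mol to -3.9 kcal/mol holds four in five of them; the step told here lies over that range. A margin of 1.6 kcal/mol around the electronic barrier less 5.5 kcal/mol took in at least four in five of these steps: keep it for a further step. Tried on this step: 65.6 kcal/mol with 5.5 kcal/mol taken off comes to 60.1 kcal/mol; the calculation gives 62.0 kcal/mol: 1.9 kcal/mol off, outside the margin.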